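Notes to self on the step `O[CH3:7].C=[C-:6][NH+:4]=[CH2:2]>>C=[C:6]([NH:4][CH3:2])[CH2:7]O`. Bookkeeping by label: C7-C6 forms, C2-H7 forms, C7-H7 breaks. C2-N4 is drawn double in `C=[C-:6][NH+:4]=[CH2:2]` and single in `C=[C:6]([NH:4][CH3:2])[CH2:7]O`, so C2-N4 drops to a single bond.

Reading the structures: `[CH3:7]O` brings the methyl carbon C7 with its hydrogen H7. In `C=[C-:6][NH+:4]=[CH2:2]` the carbon C6 is drawn with a negative formal charge and N4 with a positive one, and C2 is the methylene end on N4. H7 ends up on C2, which turns into the methyl group on nitrogen. C7 ends up on C6 and keeps its hydroxyl group. The product carries no formal charges, and the terminal double bond at C6 is drawn unchanged.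

The saddle point and the minima on both sides come from one optimisation level; every other level is a single point on those structures. Questions to keep open: How high is the barrier at the level of the optimisation? What do the other two levels give for it? What does the dispersion term contribute?

Convention for the energies: the level is B3LYP-D3(BJ)/def2-SVP in the gas phase and the energies are given in electronic energy, unless something else is named; a barrier is counted from the separated molecules.

For the height of the saddle point, the barrier in electronic energy above the separated molecules in the gas phase, always with the saddle point and the minima on both sides as optimised at B3LYP-D3(BJ)/def2-SVP, comes to 22.9 kcal/mol at B3LYP-D3(BJ)/def2-SVP, 27.0 kcal/mol at B3LYP/def2-SVP and 27.9 kcal/mol at M06-2X/def2-TZVP.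

On the dispersion term: at B3LYP-D3(BJ)/def2-SVP, in electronic energy, the D3(BJ) dispersion term lowers the barrier, counted from the separated molecules, by 4.0 kcal/mol.

For the remaining level, going from B3LYP-D3(BJ)/def2-SVP to M06-2X/def2-TZVP//B3LYP-D3(BJ)/def2-SVP, in electronic energy in the gas phase, raises the barrier, counted from the separated molecules, by 5.0 kcal/mol.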